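Start with what hangs on the reacting atoms in the reaction as drawn: `C/[N:5]=[C:9](\C(F)(F)F)[O:6][c:1]1ccc(-c2ccoc2)cc1>>C[N:5]([C:9](C(F)(F)F)=[O:6])[c:1]1ccc(-c2ccoc2)cc1`. As drawn, from left to right, this step is a Chapman rearrangement.

The reactant, `C/[N:5]=[C:9](/[O:6][c:1]1ccc(-c2ccoc2)cc1)C(F)(F)F`, is an aryl imidate. N5 carries a methyl group and is joined by a double bond to C9. C9 carries a trifluoromethyl group, and its third neighbour is O6. O6 is the bridge between C9 and C1, a carbon of a benzene ring. Both ring carbons next to C1 carry hydrogen. The ring has one other substituent, a furan ring on the carbon para to C1, attached through the furan carbon that lies two bonds from the furan oxygen.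

The four bonds that change all lie among C1, O6, C9 and N5. C1-O6 breaks, and C1-N5 forms in the same step, so the benzene ring leaves oxygen and ends up on nitrogen. O6-C9 rises to a double bond, and C9-N5 drops to a single bond. The bonds of the furan ring and the trifluoromethyl group stay as drawn, and the methyl group stays on N5. No atom enters or leaves, so reactant and product are isomers.

The product, `C[N:5]([C:9](=[O:6])C(F)(F)F)[c:1]1ccc(-c2ccoc2)cc1`, is a tertiary amide: N5 now bears the methyl group, the aryl ring and C9, while C9 bears the new carbonyl oxygen O6 and the trifluoromethyl group.

Barriers from the reactant at its lowest located minimum, in electronic energy, in the gas phase, on geometries optimised at B3LYP-D3(BJ)/def2-SVP. This step's barrier is 47.9 kcal/mol at M06-2X/def2-TZVP and 43.8 kcal/mol at ωB97M-V/def2-TZVP: it moves by -4.1 kcal/mol. Its class, 102 steps computed alike, has a median of -3.0 kcal/mol for that change, with eight of ten from -3.7 kcal/mol to -2.7 kcal/mol: this step lies under the lower end of that span. For a next step of this class computed alike: add the class's median to the barrier at M06-2X/def2-TZVP and allow for 0.7 kcal/mol: so near the sum came to the barrier at ωB97M-V/def2-TZVP in eight of ten or more of these steps. Tried on this step: 44.9 kcal/mol expected, 43.8 kcal/mol found at ωB97M-V/def2-TZVP: off by 1.1 kcal/mol, outside the allowance.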